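A blind forecast works from a narrow base, and a discussion of this case has to keep that base in view. The forecaster saw the two structures, the bonds that change, the level and the medium. It saw no number of the calculation, and it was asked for a barrier, for the lengths of changing bonds and for the look of the transition state.

The step as drawn is `N#CC[CH:8]=[CH2:7].N#Cc1cccc([C:1](=[O:6])[O:2][OH:10])c1>>N#CC[C@H:8]1[CH2:7][O:10]1.N#Cc1cccc([C:1]([OH:6])=[O:2])c1`. The step drawn here, read from left to right, is an epoxidation of an alkene by a peracid (the Prilezhaev reaction). Partner A is `[CH2:7]=[CH:8]CC#N`, which bears C7 and C8, and partner B is `N#Cc1cccc([C:1](=[O:6])[O:2][OH:10])c1`, which bears C1, O2, H10, O6 and O10.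

In partner A, C7 is the methylene end of the double bond, and C8 bears the methylene group that leads to the cyano group. In partner B, a second cyano group stands on the ring, meta to the peracid group. C1 carries O6 by a double bond and O2 by a single bond; O2 is joined to O10, and O10 carries H10. Read from the drawing, three bonds form and two break: C7-O10 and C8-O10 form, H10-O6 forms, and O10-H10 and O10-O2 break. The drawing also shows that C7-C8 drops to a single bond, O2-C1 rises to a double bond and C1-O6 drops to a single bond. So O10 passes from partner B to partner A, while H10 stays on partner B and moves from O10 to O6. The product of partner A is a three-membered ring of two carbons and one oxygen. The other product is a carboxylic acid that still bears its cyano group on the ring.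

From these structures the forecaster reasoned toward the barrier through the two cyano groups. It reasoned that the cyano group of partner A should make the double bond less nucleophilic and raise the barrier somewhat. The forecaster argued that the cyano group of partner B should make the peracid more electrophilic and lower the barrier modestly. The forecaster expected the two effects to cancel in part. It expected a barrier typical of a moderately deactivated terminal alkene. In the geometry, O10 should approach C7 somewhat more closely than C8, because positive charge would be better tolerated at the internal carbon. The O10-O2 bond should be appreciably stretched and still far from broken. The forecaster judged the transition state to be central from the long forming bonds and the modest stretching of O10-O2.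

Height comes first. Unless something else is named, barriers are counted from the separated molecules and given in electronic energy, in the gas phase, at ωB97X-D/def2-TZVP//B3LYP-D3(BJ)/def2-SVP. The calculation gives the whole step a reaction energy that comes to -52.0 kcal/mol in electronic energy between the separate, relaxed molecules of the two sides at ωB97X-D/def2-TZVP//B3LYP-D3(BJ)/def2-SVP in the gas phase. For the climb itself, the barrier in electronic energy above the separated molecules in the gas phase, always with the saddle point and the minima on both sides as optimised at B3LYP-D3(BJ)/def2-SVP, comes to 14.0 kcal/mol at B3LYP-D3(BJ)/def2-SVP, 18.8 kcal/mol at PBE0-D3(BJ)/def2-TZVP, 22.3 kcal/mol at ωB97X-D/6-311+G(d,p), 23.7 kcal/mol at ωB97X-D/def2-SVP and 24.9 kcal/mol at ωB97X-D/def2-TZVP. The blind forecast of 17.0 kcal/mol for the barrier in electronic energy above the separated molecules at ωB97X-D/def2-TZVP//B3LYP-D3(BJ)/def2-SVP in the gas phase came out 7.9 kcal/mol too low.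

The geometry of the saddle point is the next matter. This structure has a single imaginary frequency of 455i cm-1, and the path runs in one stage. The optimised structure places C7-O10 at 2.12 Å at the transition state. The forecast of 2.02 Å for C7-O10 came out 0.10 Å too short, which counts as a hit.

The peroxide link begins with O10-O2 at 1.42 Å at the reactant end of the path and reaches O10-O2 at 1.83 Å at the transition state. The forecast of 1.86 Å for O10-O2 came out 0.03 Å too long, which counts as a hit.

At the internal carbon the geometry has C8-O10 at 2.00 Å. The forecast that O10 would approach C7 more closely than C8 does not hold: C8-O10 is the shorter of the two bonds. Of the two bonds to H10, O10-H10 at the transition state, 1.02 Å, is shorter than H10-O6, 1.59 Å.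

The frontier orbitals of the two partners come next: the calculation places the HOMO of partner A at -7.9 eV at B3LYP-D3(BJ)/def2-SVP and the LUMO of partner B at -2.5 eV at B3LYP-D3(BJ)/def2-SVP. The gap from the HOMO of partner B to the LUMO of partner A at B3LYP-D3(BJ)/def2-SVP, 7.5 eV, is larger than the gap from the HOMO of partner A to the LUMO of partner B at B3LYP-D3(BJ)/def2-SVP, 5.4 eV. Charges are IAO charges and bond orders are Wiberg bond orders in the IAO basis, at B3LYP-D3(BJ)/def2-SVP. Turning to charge, partner A has given up 0.32 e of charge at the transition state, and partner B has taken up 0.32 e of charge at the transition state.

Among the bond orders, the bond order of C7-O10 at the transition state, 0.31, and that of C8-O10, 0.33, are about the same. For the two bonds that leave O10, the bond order of O10-H10 at the transition state, 0.69, is larger than that of O10-O2, 0.52. Around C1 the computed values are a bond order of 1.32 for O2-C1 at the transition state and a bond order of 1.54 for C1-O6, and the link between the alkene carbons has a bond order of 1.52 for C7-C8.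

As for progress, C7-O10 stands at 33% of its change in bond order, C8-O10 stands at 35% of its change in bond order and O10-O2 stands at 47% of its change in bond order. For the bonds to H10, H10-O6 stands at 17% of its change in bond order, and O10-H10 stands at 13% of its change in bond order. Along the path H10-O6 and O10-H10 change together. On average the several forming and breaking bonds stand at 29% of their change in bond order at the transition state, with a synchronicity of 0.76 at the transition state. The blind forecast that the transition state would be central does not hold: the saddle point is early.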